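In `N#Cc1cccc([C:8]#[N+:4][CH2-:5])c1.Fc1cc(F)cc([C:2]#[N:9])c1>>N#Cc1cccc([C:8]2=[N:4][CH2:5][N:9]=[C:2]2c2cc(F)cc(F)c2)c1`, the bonds that have to be made are C8-C2 and C5-N9, and no bond between two atoms is broken outright. As drawn, from left to right, this step is a 1,3-dipolar cycloaddition of a nitrile ylide to a cyano group.

One reactant is the ylide, drawn as a chain of the three atoms C8, N4 and C5. C8 is joined to N4 by a triple bond, N4 bears a formal positive charge, and C5 is a methylene end with a formal negative charge. At its other side, C8 carries a benzene ring, and that ring has a cyano group at a meta position. The other reactant is a benzene ring bearing a cyano group, made up of C2 and N9, and two fluorine atoms, each meta to that cyano group. C2 is joined to N9 by a triple bond, and its one further partner is the ring.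

The product is a single neutral molecule with a five-membered ring of three carbon atoms and two nitrogen atoms. In that ring, C8 is bonded to N4 and C2, N9 to C2 and C5, and C5 to N4. C8 and N4 share a double bond on this side, and C2-N9 is drawn double here, against triple in the reactant. C5 is a methylene carbon between the two nitrogen atoms, and neither it nor N4 has a formal charge. The new C8-C2 bond links two carbons that each bear a benzene ring: C8 the cyano-substituted ring, C2 the difluorinated one.

The geometries come from B3LYP-D3(BJ)/def2-SVP and stay the same at both levels; reaction energies are differences between the separate, relaxed molecules of the two sides; electronic energies in the gas phase are used throughout. This step's reaction energy reads -61.0 kcal/mol at M06-2X/def2-TZVP and -65.5 kcal/mol at ωB97M-V/def2-TZVP, a shift of -4.5 kcal/mol. For this class (54 counted steps), the shift has a median of -4.0 kcal/mol, eight of ten from -4.6 kcal/mol to -3.4 kcal/mol; among those counted, this step lies inside that span. With a further step of this class in hand, the reaction energy at ωB97M-V/def2-TZVP is estimated as the one at M06-2X/def2-TZVP less 4.0 kcal/mol, usually to within 0.6 kcal/mol, as far as that span reaches from the median; the margin tells how well the one level can stand in for the other in this class, not how accurate either is. Worked on this step, -61.0 kcal/mol less 4.0 kcal/mol makes -65.0 kcal/mol; the calculation at ωB97M-V/def2-TZVP has -65.5 kcal/mol, a gap of 0.5 kcal/mol, inside the margin; taken over unchanged, the value at M06-2X/def2-TZVP would lie 4.5 kcal/mol from the one at ωB97M-V/def2-TZVP.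

How often such an estimate holds was counted on some computed cases of the class; for further cases it may hold less often.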